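`C[Si](C)(C)[C:8](/[CH:9]=[N:7]/C)=[C:6](\C)[CH3:3]`

Notes to self on this step. C8 carries the trimethylsilyl group and stands between C6 and C9. C6 carries two methyl groups, and C3 is one of them, the carbon that gives up H3. C9 is the imine carbon, with one hydrogen on it, and N7 is the imine nitrogen, with a methyl group of its own. The reaction as drawn: `C[Si](C)(C)[C:8](/[CH:9]=[N:7]/C)=[C:6](\C)[CH3:3]>>C[Si](C)(C)/[C:8](=[CH:9]/[NH:7]C)[C:6](C)=[CH2:3]`.

As drawn, from left to right, this step is a [1,5] sigmatropic shift of hydrogen from a methyl group, cis to the imine carbon and facing the lone pair of nitrogen, to the nitrogen of a 1-azadiene, giving a dienamine.

Reading the drawing: H3-N7 forms and H3-C3 breaks. C3-C6 rises to a double bond, C6-C8 drops to a single bond, C8-C9 rises to a double bond and C9-N7 drops to a single bond. On the right-hand side N7 bears the former H3 and its methyl group, and C3 has become a methylene end.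

From the structures one would expect a cyclic transition state, set up by the skeleton itself. The forecaster pictured one continuous stage through one saddle. The forecaster assumed that the two bonds to H3 would grow and fade in concert. The forecaster argued that nitrogen would be a better recipient of hydrogen than carbon. The silyl group should add some stabilisation, so the barrier should come out somewhat below that of an all-carbon analogue. The forecaster judged that the driving force would be small, so the transition state should lie near the middle of the path.

Now the path. What follows is electronic energy at B3LYP-D3(BJ)/def2-SVP in the gas phase wherever nothing else is named, with each barrier counted from the minimum at the reactant end of the path. By bond order is meant the Wiberg bond order in the IAO basis, by charge the IAO charge. Watch H3 and its two partners, C3 and N7: at 8% of the stretch of the path in which the bonds change the electronic energy at B3LYP-D3(BJ)/def2-SVP in the gas phase is 8.3 kcal/mol above the minimum at the reactant end of the path, with H3-N7 at 1.91 Å (bond order 0.06), H3-C3 at 1.10 Å (0.88).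

Where does the transition state lie? The transition state lies at 48% of the stretch of the path in which the bonds change. The blind forecast that the transition state would be central holds: judged by how far the bond changes have come at the transition state, 51% on average (under 40% early, over 60% late), the transition state is central; the per cent of the stretch says where it lies on the way, which is another measure.

Do H3-C3 and H3-N7 change together or one after the other? H3-C3 and H3-N7 are about equally far along at the transition state. For the two bonds separately, H3-C3 is half changed at 46% of the stretch of the path in which the bonds change, and H3-N7 is half changed at 48% of that stretch. The blind forecast that the two bonds would change together along the path is left without a verdict here.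

How high is the transition state? The calculation comes to a barrier of 26.6 kcal/mol in electronic energy above the minimum at the reactant end of the path at ωB97M-V/def2-TZVP//B3LYP-D3(BJ)/def2-SVP in the gas phase. Beside that stands a barrier of 22.1 kcal/mol in electronic energy above the minimum at the reactant end of the path at B3LYP-D3(BJ)/def2-SVP in the gas phase. The blind forecast of 30.0 kcal/mol for the barrier in electronic energy above the minimum at the reactant end of the path at B3LYP-D3(BJ)/def2-SVP in the gas phase lies 7.9 kcal/mol over the calculated value. As for the course of the path, the blind forecast that the path would run in one stage holds: along the path the bonds change in one stage.

Back to H3 and its two partners once more: at 99% of the stretch of the path in which the bonds change the electronic energy at B3LYP-D3(BJ)/def2-SVP in the gas phase is 6.0 kcal/mol above the minimum at the reactant end of the path, with H3-N7 at 1.02 Å (bond order 0.83), H3-C3 at 1.92 Å (0.05). The point at 99% of that stretch is not the path's end: its energy stands 7.8 kcal/mol above the minimum at the product end of the path. The step shows a -1.8 kcal/mol reaction energy in electronic energy between the minima at the two ends of the path at B3LYP-D3(BJ)/def2-SVP in the gas phase.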